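In the reaction as drawn, `C/[N:6]=[CH:8]/[C:1](Br)=[CH:9]\[O:4][C:5](C)=O>>C[N:6](/[CH:8]=[C:1](/Br)[CH:9]=[O:4])[C:5](C)=O`, a methyl group sits on N6, and O4 carries an acetyl group whose carbon, C5, bears a methyl group and a carbonyl oxygen. The step drawn here, read from left to right, is a 1,5-shift of an acyl group from oxygen to nitrogen.

The reactant is an open chain with N6 and O4 at its two ends. N6 is an imine nitrogen, joined by a double bond to C8, which bears one hydrogen. C8 is joined by a single bond to C1, which bears the bromine atom. C1 is joined by a double bond to C9, which bears one hydrogen, and C9 is joined by a single bond to O4, the oxygen of an enol ester. Of the two chain ends, only O4 is bonded to C5.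

At C5, N6-C5 forms and O4-C5 breaks. Along the chain, C8-C1 rises to a double bond and C9-O4 rises to a double bond, while N6-C8 drops to a single bond and C1-C9 drops to a single bond. In the product, N6 is an amide nitrogen bearing the methyl group, the acetyl group and C8, and C9 is an aldehyde carbon with O4 as its carbonyl oxygen.

Measured from the reactant at its lowest located minimum, the two barriers share one level, B3LYP-D3(BJ)/def2-SVP, which also gave geometries and harmonic frequencies; the gas counts as ideal, 1 atm, 298.15 K; in this class one molecule passes through the saddle point. To reach a free energy of activation the electronic barrier is corrected for zero-point energy, for thermal enthalpy and, through minus the temperature times its change, for entropy. The electronic barrier of this step, 12.5 kcal/mol, becomes 14.4 kcal/mol in free energy: the correction amounts to +1.9 kcal/mol. Over 155 counted steps of the class: a median correction of +2.0 kcal/mol, +1.3 kcal/mol to +2.6 kcal/mol for four in five; this step's correction lies inside that range. On a further step of the class add 2.0 kcal/mol to the electronic barrier and keep a margin of 0.7 kcal/mol: that held in at least four of five counted steps. The rule's answer for this step is 14.5 kcal/mol, the calculated barrier 14.4 kcal/mol; they part by 0.1 kcal/mol: inside the margin.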